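In `COC(=O)[c:5]1[cH:9][cH:2][cH:7]o1` a methyl ester group sits on C5, one of the two ring carbons next to the furan oxygen; the other, C7, bears only hydrogen. In `CC[CH:4]=[O:3]` the carbonyl carbon C4 carries an ethyl group and a hydrogen. On the way to `CC[C@@H:4]1[O:3][C@@:5]2(C(=O)OC)[CH:9]=[CH:2][C@@H:7]1O2` the bonds C7-C4 and C5-O3 form, C4-O3 drops to a single bond, and C2-C9 rises to a double bond. The reacting atoms form a ring of six atoms at the transition state, in the exo shape.

The forecaster reasoned that a carbonyl group is a poor partner for a diene and that furan is a reluctant diene. It reasoned that the ester on C5 draws electron density out of the ring, and it expected this to slow the addition. For the reaction energy, the forecaster argued that the two new single bonds should be offset by the loss of the ring's cyclic stabilisation, of the carbonyl double bond and of the conjugation of the ester with the ring. A value slightly on the positive side was expected.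

A convention is needed before any energy is quoted: what follows is electronic energy at ωB97M-V/def2-TZVP on geometries from B3LYP-D3(BJ)/def2-SVP in the gas phase wherever nothing else is named, with each barrier counted from the separated molecules. For this saddle point the calculation gives a barrier in electronic energy above the separated molecules at ωB97M-V/def2-TZVP//B3LYP-D3(BJ)/def2-SVP in the gas phase that comes to 28.8 kcal/mol. On the height of the step, the blind forecast of 33.0 kcal/mol for the barrier in electronic energy above the separated molecules at ωB97M-V/def2-TZVP//B3LYP-D3(BJ)/def2-SVP in the gas phase was 4.2 kcal/mol too high. The blind forecast of 3.0 kcal/mol for the reaction energy in electronic energy between the separate, relaxed molecules of the two sides at ωB97M-V/def2-TZVP//B3LYP-D3(BJ)/def2-SVP in the gas phase was 4.2 kcal/mol too low.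

The kind of energy comes next. Zero-point energy is the vibrational energy that a molecule keeps even in its lowest vibrational state. With that term included one has a barrier in electronic energy with zero-point energy above the separated molecules at ωB97M-V/def2-TZVP//B3LYP-D3(BJ)/def2-SVP in the gas phase that comes to 30.5 kcal/mol. The enthalpy version is a barrier in enthalpy above the separated molecules at ωB97M-V/def2-TZVP//B3LYP-D3(BJ)/def2-SVP in the gas phase that comes to 29.6 kcal/mol. Passing to free energy yields a barrier in free energy (harmonic, 1 atm) above the separated molecules at ωB97M-V/def2-TZVP//B3LYP-D3(BJ)/def2-SVP in the gas phase that comes to 44.0 kcal/mol. Treating the low modes differently leaves a barrier in free energy (low modes after Grimme, 1 atm) above the separated molecules at ωB97M-V/def2-TZVP//B3LYP-D3(BJ)/def2-SVP in the gas phase that comes to 44.4 kcal/mol. Changing the standard state of the harmonic value produces a barrier in free energy (harmonic, 1 M) above the separated molecules at ωB97M-V/def2-TZVP//B3LYP-D3(BJ)/def2-SVP in the gas phase that comes to 42.1 kcal/mol.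

There remains the starting point of the count. The two partners form a complex, and from it the same saddle point stands at a barrier in electronic energy above the complex of the two partners at ωB97M-V/def2-TZVP//B3LYP-D3(BJ)/def2-SVP in the gas phase that comes to 31.6 kcal/mol.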